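Which bonds change when this ylide reacts, and what sits at its reacting atoms?

Read the groups at the reacting atoms off the drawing: `CC[CH-:9][N+:1](C)(C)[CH2:6][CH3:5]>>CC[CH2:9][N:1](C)C.[CH2:6]=[CH2:5]`. The step drawn here, read from left to right, is an alpha',beta elimination of a free ammonium ylide over five centres, the ylide carbon taking the beta hydrogen, giving an alkene and a tertiary amine. N1 bears a formal positive charge, two methyl groups, C9 and C6. C9 bears the formal negative charge, one hydrogen and an ethyl group. C6 is a methylene carbon joined to C5, a methyl carbon that carries H5. H5 passes from C5 to C9: H5-C5 breaks and H5-C9 forms. C6-N1 breaks, and C5-C6 rises to a double bond. One product is ethene, built from C5 and C6. The other is an uncharged amine with a propyl group on N1, C9 being the propyl carbon joined to N1.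

The geometries are those optimised in the gas phase, and a solvent model enters by single-point energies on them; one level serves throughout, B3LYP-D3(BJ)/def2-SVP, and the energies are electronic; the zero of every barrier is the reactant at its lowest located minimum. This step has a barrier of 5.9 kcal/mol in the gas phase and one of 11.4 kcal/mol in a conductor-like polarizable continuum model of acetonitrile: the change of medium shifts the barrier by +5.5 kcal/mol. Taking the 35 counted steps of the class together, the barrier shifts by a median of +6.3 kcal/mol, in eight of ten steps by +4.5 kcal/mol to +7.9 kcal/mol; this step belongs to those counted and lies within that span. If a further step of this class is in question, the barrier in the gas phase plus 6.3 kcal/mol serves as the estimate of the one in the conductor-like model of acetonitrile; the margin on that is 1.8 kcal/mol, the span's greatest distance from the median; the margin is on the shift alone, not on how true the continuum model is. Carried out on this step, the rule gives 5.9 kcal/mol plus 6.3 kcal/mol, that is 12.2 kcal/mol, and the calculation in the conductor-like model of acetonitrile has 11.4 kcal/mol, so that 0.8 kcal/mol lies between the two, inside the margin; the barrier in the gas phase, left as it is, lies 5.5 kcal/mol from the value computed in the conductor-like model of acetonitrile.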